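In `c1cncc([C:7]#[N+:4][CH-:6][C:2]2=[C:10]([CH3:5])CCC2)c1>>c1cncc(/[CH:7]=[N:4]/[CH:6]=[C:2]2/CCC[C:10]2=[CH2:5])c1`, the nitrile carbon C7 carries a pyridine ring on one side and N4 on the other. N4 bears the positive formal charge and is bonded to C6, which holds one hydrogen and the negative formal charge. C6 is attached to C2 of a five-membered carbocycle, C2 is double-bonded to C10, and C10 carries the methyl group whose carbon, C5, holds H5. As drawn, from left to right, this step is a [1,6] shift of hydrogen from a methyl group, cis to the dipole on the far carbon of the vinyl group, to the nitrile carbon of a C-vinyl nitrile ylide, giving a 2-azatriene.

H5 leaves C5 and ends on C7, so the H5-C7 bond forms and the H5-C5 bond breaks. In the same step C5-C10 rises to a double bond, C2-C6 rises to a double bond, C10-C2 drops to a single bond and N4-C7 drops from a triple to a double bond. The product carries no formal charges.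

How high is the saddle point for this shift, what is the reaction energy, and how far do these figures differ from one level to another? The saddle point and the minima on both sides were optimised at B3LYP-D3(BJ)/def2-SVP, and every other level here is a single point on those geometries. The level is B3LYP-D3(BJ)/def2-SVP in the gas phase, the energies are given in electronic energy and a barrier is counted from the reactant at its lowest located minimum, unless something else is named. For the geometry's own level, the calculation finds a barrier of 14.7 kcal/mol in electronic energy above the reactant at its lowest located minimum at B3LYP-D3(BJ)/def2-SVP in the gas phase. Beside it stands a -22.3 kcal/mol reaction energy in electronic energy between the reactant and the product, each at its lowest located minimum at B3LYP-D3(BJ)/def2-SVP in the gas phase.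

Replacing the basis set of that level and keeping everything else in its name yields a barrier of 14.9 kcal/mol in electronic energy above the reactant at its lowest located minimum at B3LYP-D3(BJ)/6-31G(d)//B3LYP-D3(BJ)/def2-SVP in the gas phase. The step then has a -23.4 kcal/mol reaction energy in electronic energy between the reactant and the product, each at its lowest located minimum at B3LYP-D3(BJ)/6-31G(d)//B3LYP-D3(BJ)/def2-SVP in the gas phase. Set against B3LYP-D3(BJ)/def2-SVP, B3LYP-D3(BJ)/6-31G(d)//B3LYP-D3(BJ)/def2-SVP moves the barrier, counted from the reactant at its lowest located minimum, by 0.2 kcal/mol: the two values count as about the same; both barriers are in electronic energy in the gas phase.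

What does the same basis set give with the dispersion correction left out? The answer is a barrier of 16.8 kcal/mol in electronic energy above the reactant at its lowest located minimum at B3LYP/6-31G(d)//B3LYP-D3(BJ)/def2-SVP in the gas phase, and the step comes with a -23.1 kcal/mol reaction energy in electronic energy between the reactant and the product, each at its lowest located minimum at B3LYP/6-31G(d)//B3LYP-D3(BJ)/def2-SVP in the gas phase. Set against B3LYP-D3(BJ)/def2-SVP, B3LYP/6-31G(d)//B3LYP-D3(BJ)/def2-SVP raises the barrier, counted from the reactant at its lowest located minimum, by 2.1 kcal/mol; both barriers are in electronic energy in the gas phase.

Three further levels remain, each with a functional of its own. The first of them has a barrier of 14.6 kcal/mol in electronic energy above the reactant at its lowest located minimum at PBE0-D3(BJ)/def2-TZVP//B3LYP-D3(BJ)/def2-SVP in the gas phase. Its companion figure is a -22.2 kcal/mol reaction energy in electronic energy between the reactant and the product, each at its lowest located minimum at PBE0-D3(BJ)/def2-TZVP//B3LYP-D3(BJ)/def2-SVP in the gas phase. Set against B3LYP-D3(BJ)/def2-SVP, PBE0-D3(BJ)/def2-TZVP//B3LYP-D3(BJ)/def2-SVP moves the barrier, counted from the reactant at its lowest located minimum, by 0.1 kcal/mol: the two values count as about the same; both barriers are in electronic energy in the gas phase.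

The second of the three brings a barrier of 19.0 kcal/mol in electronic energy above the reactant at its lowest located minimum at M06-2X/def2-TZVP//B3LYP-D3(BJ)/def2-SVP in the gas phase. For the whole step it has a -24.0 kcal/mol reaction energy in electronic energy between the reactant and the product, each at its lowest located minimum at M06-2X/def2-TZVP//B3LYP-D3(BJ)/def2-SVP in the gas phase. Set against B3LYP-D3(BJ)/def2-SVP, M06-2X/def2-TZVP//B3LYP-D3(BJ)/def2-SVP raises the barrier, counted from the reactant at its lowest located minimum, by 4.3 kcal/mol; both barriers are in electronic energy in the gas phase.

The basis set of the geometry's level returns under another functional, and there the calculation arrives at a barrier of 15.6 kcal/mol in electronic energy above the reactant at its lowest located minimum at ωB97X-D/def2-SVP//B3LYP-D3(BJ)/def2-SVP in the gas phase. The step has a -23.2 kcal/mol reaction energy in electronic energy between the reactant and the product, each at its lowest located minimum at ωB97X-D/def2-SVP//B3LYP-D3(BJ)/def2-SVP in the gas phase. Set against B3LYP-D3(BJ)/def2-SVP, ωB97X-D/def2-SVP//B3LYP-D3(BJ)/def2-SVP moves the barrier, counted from the reactant at its lowest located minimum, by 0.9 kcal/mol: the two values count as about the same; both barriers are in electronic energy in the gas phase.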